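`N[C:6](N[O:8][C:9](=O)O)=[O:3]`

Student: If a paper quotes a barrier for this rearrangement, how high is it, and by how much does the figure move when the level of theory changes?

Tutor: Start with the ring in which the bonds change. At the saddle point the reacting atoms C6, O3, C9 and O8 form a ring of four atoms. Now read the whole step from the structures: `N[C:6](N[O:8][C:9](=O)O)=[O:3]>>N[C@@:6]1([O:3][C:9](=O)O)N[O:8]1`. In the reactant `N[C:6](=[O:3])N[O:8][C:9](=O)O`, C6 is a carbonyl carbon that carries an amino group, the double bond to O3, and a nitrogen that is in turn bonded to O8. O8 holds C9, the carbon of the carboxyl group. Going to the product `N[C@@:6]1([O:3][C:9](=O)O)N[O:8]1`, C9-O8 breaks and C9-O3 forms, so the carboxyl group passes from one oxygen to the other. C6-O8 forms as well, which closes a three-membered ring of C6, the nitrogen and O8 in the product. C6-O3 drops to a single bond.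

Four bonds change within four atoms. How high is the climb to that saddle point? Where does the product lie against the reactant? One convention is needed to begin with: energies are given in electronic energy at B3LYP-D3(BJ)/def2-SVP in the gas phase, unless something else is named, and a barrier is counted from the minimum at the reactant end of the path. For the climb the calculation gives a 58.5 kcal/mol barrier in electronic energy above the minimum at the reactant end of the path at B3LYP-D3(BJ)/def2-SVP in the gas phase. For the second question it gives a reaction energy in electronic energy between the minima at the two ends of the path at B3LYP-D3(BJ)/def2-SVP in the gas phase that comes to 35.4 kcal/mol.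

The other levels are single points on the same set of optimised structures. Take the level with the same basis set to begin with. There the calculation gives a 58.7 kcal/mol barrier in electronic energy above the minimum at the reactant end of the path at B3LYP/def2-SVP//B3LYP-D3(BJ)/def2-SVP in the gas phase. Set against the geometry's own level, in electronic energy in the gas phase, the change from B3LYP-D3(BJ)/def2-SVP to B3LYP/def2-SVP//B3LYP-D3(BJ)/def2-SVP moves the barrier, counted from the minimum at the reactant end of the path, by 0.2 kcal/mol, which counts as about the same. Between the two minima it finds a reaction energy in electronic energy between the minima at the two ends of the path at B3LYP/def2-SVP//B3LYP-D3(BJ)/def2-SVP in the gas phase that comes to 35.2 kcal/mol.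

What does the remaining level give? The calculation yields a 60.4 kcal/mol barrier in electronic energy above the minimum at the reactant end of the path at M06-2X/def2-TZVP//B3LYP-D3(BJ)/def2-SVP in the gas phase, and alongside it a reaction energy in electronic energy between the minima at the two ends of the path at M06-2X/def2-TZVP//B3LYP-D3(BJ)/def2-SVP in the gas phase that comes to 31.6 kcal/mol. As for the shift, in electronic energy in the gas phase, the change from B3LYP-D3(BJ)/def2-SVP to M06-2X/def2-TZVP//B3LYP-D3(BJ)/def2-SVP raises the barrier, counted from the minimum at the reactant end of the path, by 1.9 kcal/mol.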